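`C[OH:1].O=[N:8][NH:9]O`

Four reacting atoms form the ring at the saddle point of this step: O1, H1, N9 and N8. The molecules that meet there are `C[OH:1]` and `O=[N:8][NH:9]O`. O1 carries H1 and a methyl group. N8 carries a doubly bonded oxygen and is joined to N9, which bears one hydrogen and a hydroxyl group. Two bonds must break, O1-H1 and N9-N8, and two must form, H1-N9 and O1-N8. H1 thus passes from oxygen to nitrogen, while N8 exchanges N9 for O1 as its partner. The products are `C[O:1][N:8]=O` and `O[NH2:9]`. O1 now links the methyl group to N8, which keeps its doubly bonded oxygen, and N9 keeps its hydroxyl group and holds two hydrogens, the former H1 among them.

The saddle point and the minima on both sides were optimised at B3LYP-D3(BJ)/def2-SVP in the gas phase. Every other level in this account is a single point on those geometries. How high does the saddle point lie above the separated molecules at the geometry's own level? What barrier does each single point give? What reaction energy belongs to each level? How far does each barrier stand from that of the geometry's own level?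

For the energies, what follows is electronic energy at B3LYP-D3(BJ)/def2-SVP in the gas phase wherever nothing else is named, with each barrier counted from the separated molecules. The calculation gives the step a 35.0 kcal/mol barrier in electronic energy above the separated molecules at B3LYP-D3(BJ)/def2-SVP in the gas phase. The next single point comes to a 38.1 kcal/mol barrier in electronic energy above the separated molecules at B3LYP/def2-SVP//B3LYP-D3(BJ)/def2-SVP in the gas phase. Another single point yields a 49.4 kcal/mol barrier in electronic energy above the separated molecules at M06-2X/def2-TZVP//B3LYP-D3(BJ)/def2-SVP in the gas phase. The remaining single point gives a 47.1 kcal/mol barrier in electronic energy above the separated molecules at ωB97M-V/def2-TZVP//B3LYP-D3(BJ)/def2-SVP in the gas phase.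

Now the two sides of the step. For the whole step, the computed result is a 12.2 kcal/mol reaction energy in electronic energy between the separate, relaxed molecules of the two sides at B3LYP-D3(BJ)/def2-SVP in the gas phase. The first single point has a 12.2 kcal/mol reaction energy in electronic energy between the separate, relaxed molecules of the two sides at B3LYP/def2-SVP//B3LYP-D3(BJ)/def2-SVP in the gas phase. The next has a 10.1 kcal/mol reaction energy in electronic energy between the separate, relaxed molecules of the two sides at M06-2X/def2-TZVP//B3LYP-D3(BJ)/def2-SVP in the gas phase. The remaining one has a 9.0 kcal/mol reaction energy in electronic energy between the separate, relaxed molecules of the two sides at ωB97M-V/def2-TZVP//B3LYP-D3(BJ)/def2-SVP in the gas phase.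

Now the differences between levels, in the same order. At B3LYP-D3(BJ)/def2-SVP, in electronic energy, the D3(BJ) dispersion term lowers the barrier, counted from the separated molecules, by 3.1 kcal/mol. Then, for the next single point, going from B3LYP-D3(BJ)/def2-SVP to M06-2X/def2-TZVP//B3LYP-D3(BJ)/def2-SVP, in electronic energy in the gas phase, raises the barrier, counted from the separated molecules, by 14.3 kcal/mol. And for the remaining one, going from B3LYP-D3(BJ)/def2-SVP to ωB97M-V/def2-TZVP//B3LYP-D3(BJ)/def2-SVP, in electronic energy in the gas phase, raises the barrier, counted from the separated molecules, by 12.1 kcal/mol.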